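Student: What happens when this azide meets this alkyne, and how high is the barrier on the way?

Tutor: Let us take it slowly and begin with the drawing, because much can be read from it. Here is the reaction as drawn: `Clc1ccc([N:5]=[N+:7]=[N-:2])cc1.CO[C:4]#[C:8]C>>CO[c:4]1[n:2][n:7][n:5](-c2ccc(Cl)cc2)[c:8]1C`

Read the azide atom by atom. It is a chain of three nitrogens. N5 is bonded to a benzene ring that carries a chlorine, N7 stands in the middle with the formal plus charge, and N2 is the free end of the chain with the formal minus charge. Now read the alkyne. C4 carries a methoxy group through its oxygen, and C8 carries a methyl group. Neither alkyne carbon bears a hydrogen, and because the two groups differ, each end of the triple bond is distinct from the other.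

As drawn, from left to right, this step is a 1,3-dipolar cycloaddition of an azide to an alkyne.

Two bonds form, N5-C8 and N2-C4. The product as drawn holds a ring of five atoms, three of them nitrogen, and it shows no formal charges. In that ring, the carbon with the methyl group sits beside the nitrogen with the benzene ring, and the carbon with the methoxy group sits beside the nitrogen that was the free end of the azide. N7 is bonded to no carbon at all. C8-C4, a triple bond in the alkyne, is a ring bond in the product.

Now we can walk along the path, and two conventions help us on the way. The bond orders are of Wiberg's kind, in the IAO basis and the charges are IAO charges. The setting, unless another is named: electronic energy, B3LYP-D3(BJ)/def2-SVP, the gas phase, with a barrier measured from the complex of the two partners.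

Keep your eye on the atom pairs N5-C8 and N2-C4. 1% of the way along the stretch of the path in which the bonds change, the electronic energy at B3LYP-D3(BJ)/def2-SVP in the gas phase lies 17.0 kcal/mol above the complex of the two partners; N5-C8 measures 2.54 Å (bond order 0.06), N2-C4 measures 2.52 Å (0.07).

Where does the transition state lie? 25% of the stretch of the path in which the bonds change lies before the transition state.

How high does it stand? The calculation gives a barrier of 22.4 kcal/mol at B3LYP-D3(BJ)/def2-SVP in the gas phase, in electronic energy, above the complex of the two partners. Beside it stands a barrier of 27.8 kcal/mol at ωB97M-V/def2-TZVP//B3LYP-D3(BJ)/def2-SVP in the gas phase, in electronic energy, above the complex of the two partners.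

How much of the change in bond order is made by the transition state? The two forming bonds have made 20% of their change in bond order at the transition state, on average: by that measure (under 40% early, over 60% late) it is early; where it lies on the way, in per cent of the stretch, is another measure.

Along the path the bonds change in one stage.

Look at N5-C8 and N2-C4 once again, on the other side of the transition state. 76% of the way along the stretch of the path in which the bonds change, the electronic energy at B3LYP-D3(BJ)/def2-SVP in the gas phase lies 24.6 kcal/mol below the complex of the two partners; N5-C8 measures 1.79 Å (bond order 0.85), N2-C4 measures 1.49 Å (1.07).

Note that the point at 76% of that stretch is not the path's end: its energy stands 47.2 kcal/mol above the minimum at the product end of the path. Over the whole path, the calculation finds a -71.8 kcal/mol reaction energy at B3LYP-D3(BJ)/def2-SVP in the gas phase, in electronic energy, between the minima at the two ends of the path.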